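In `c1ccc([C:6]2=[CH:5]C[CH:8]=[CH:2]2)cc1.O=[N+]([O-])[C:1]#[C:3]C(F)(F)F>>O=[N+]([O-])[C:1]1=[C:3](C(F)(F)F)[C@@H:5]2C[C@H:8]1[CH:2]=[C:6]2c1ccccc1` two bonds have to be made, C8-C1 and C5-C3, and no bond breaks outright in the drawing. The five-membered ring carries the phenyl group on C6, C1 bears the nitro group and C3 bears the trifluoromethyl group. In the same step C8-C2 and C6-C5 drop to a single bond and C2-C6 rises to a double bond, while C1-C3 is drawn as a triple bond on the left and as a double bond on the right. At the transition state the reacting atoms form a ring of six atoms. The step drawn here, read from left to right, is a Diels-Alder reaction with an alkyne as the dienophile.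

How high is the barrier at this saddle point? In which kind of energy is it quoted, and from which starting point is it counted? Unless something else is named, an energy here is an electronic energy at ωB97M-V/def2-TZVP on geometries from B3LYP-D3(BJ)/def2-SVP in the gas phase and a barrier is counted from the separated molecules. The calculation then gives a barrier of 2.2 kcal/mol in electronic energy above the separated molecules at ωB97M-V/def2-TZVP//B3LYP-D3(BJ)/def2-SVP in the gas phase. Zero-point energy is the next term, with a barrier of 3.3 kcal/mol in electronic energy with zero-point energy above the separated molecules at ωB97M-V/def2-TZVP//B3LYP-D3(BJ)/def2-SVP in the gas phase. Enthalpy brings a barrier of 3.0 kcal/mol in enthalpy above the separated molecules at ωB97M-V/def2-TZVP//B3LYP-D3(BJ)/def2-SVP in the gas phase. Free energy enters with a barrier of 16.7 kcal/mol in free energy (harmonic, 1 atm) above the separated molecules at ωB97M-V/def2-TZVP//B3LYP-D3(BJ)/def2-SVP in the gas phase. The treatment of low modes is the next choice, and it yields a barrier of 17.9 kcal/mol in free energy (low modes after Grimme, 1 atm) above the separated molecules at ωB97M-V/def2-TZVP//B3LYP-D3(BJ)/def2-SVP in the gas phase. The standard state of a free energy for dissolved molecules is the reference concentration to which every species is referred, a fixed amount of substance per volume in place of a fixed pressure. Under that standard state the step has a barrier of 14.8 kcal/mol in free energy (harmonic, 1 M) above the separated molecules at ωB97M-V/def2-TZVP//B3LYP-D3(BJ)/def2-SVP in the gas phase. With the low modes treated after Grimme, the step has a barrier of 16.0 kcal/mol in free energy (low modes after Grimme, 1 M) above the separated molecules at ωB97M-V/def2-TZVP//B3LYP-D3(BJ)/def2-SVP in the gas phase.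

All of these barriers start from the separated molecules. The two partners also form a complex, and this minimum at the reactant end of the path is a starting point of its own. Counted from there, the calculation has a barrier of 10.6 kcal/mol in electronic energy above the complex of the two partners at ωB97M-V/def2-TZVP//B3LYP-D3(BJ)/def2-SVP in the gas phase. Its free-energy counterpart is a barrier of 11.9 kcal/mol in free energy (harmonic, 1 M) above the complex of the two partners at ωB97M-V/def2-TZVP//B3LYP-D3(BJ)/def2-SVP in the gas phase. Counted from the complex of the two partners the barrier in electronic energy at B3LYP-D3(BJ)/def2-SVP in the gas phase is 11.6 kcal/mol higher than counted from the separated molecules. The depth of the complex is no sharp number here: in a double-zeta basis close partners borrow each other's basis functions, and that lowers both the complex and the transition state by a few kcal/mol against the separated molecules.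

Where does the step lead? The path ends with a reaction energy of -49.6 kcal/mol in electronic energy between the minima at the two ends of the path at B3LYP-D3(BJ)/def2-SVP in the gas phase. The step has a reaction energy of -52.8 kcal/mol in electronic energy between the minima at the two ends of the path at ωB97M-V/def2-TZVP//B3LYP-D3(BJ)/def2-SVP in the gas phase.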